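`[CH:4]#[N+:9][O-:6].CN(C)/[CH:5]=[CH:3]/C=O`

On seeing the structures, the forecaster thought of a cycloaddition in which a three-atom dipole adds across the double bond of an alkene that carries a dimethylamino group at one end and a formyl group at the other. The forecaster reasoned that the amino nitrogen would push electron density through C5 onto C3. C3 was therefore expected to act as the nucleophilic carbon and C5 as the electrophilic one. The forecaster pictured the dipole as complementary, and it reasoned that C4 would be the electrophilic end and O6 the nucleophilic end. From so polarized a pairing the forecaster expected the carbon-carbon contact to be the tighter of the two at the saddle point, while the oxygen-carbon contact was expected to remain long. The forecaster argued that a nucleophilic alkene and a small dipole should make the addition easy. The barrier was accordingly expected to be low, and the saddle point should then come early on the path.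

The drawn structures fix the bookkeeping. C4-C3 forms and O6-C5 forms, and the product is a ring of five atoms that holds C5, O6, N9, C4 and C3. In the drawing, C3-C5 drops to a single bond and C4-N9 drops from a triple to a double bond. The dimethylamino group stays on C5 and the formyl group stays on C3. For the names used below, partner A is `[CH:4]#[N+:9][O-:6]`, which bears C4, O6 and N9, and partner B is `CN(C)/[CH:5]=[CH:3]/C=O`, which bears C3 and C5. At the transition state, which has the formyl group s-trans to the reacting C3-C5 double bond, the reacting atoms form a ring of five atoms.

The geometry of the saddle point comes next. Its character as a saddle point rests on a single imaginary frequency of 393i cm-1. For the carbon-carbon contact the optimised structure has C4-C3 at 2.11 Å at the transition state, and the forecast of 2.12 Å for C4-C3 came out 0.01 Å too long, which counts as a hit. The same structure places O6-C5 at 2.57 Å; on this distance, the forecast of 2.65 Å for O6-C5 came out 0.08 Å too long, which counts as a hit. For reference, the finished ring shows C4-C3 at 1.51 Å at the product end of the path and O6-C5 at 1.48 Å.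

How far has the bonding itself come? A convention is needed to answer: the charges are IAO charges and the bond orders are of Wiberg's kind, in the IAO basis, at B3LYP-D3(BJ)/def2-SVP. On that footing, C4-C3 has covered 34% of the way to its product bond order at the transition state, and O6-C5 has covered 17% of the way to its product bond order. The motion along the imaginary mode can be divided between the two contacts: C4-C3 makes up 82% of the stretching of the two forming bonds in the imaginary mode. Within the alkene the calculation finds a bond order of 1.38 for C3-C5 at the transition state, and within the dipole a bond order of 2.13 for C4-N9. Averaged over both contacts, the two forming bonds have made 25% of their change in bond order on average. Regarding the position of the saddle point on the path, the blind forecast that the transition state would be early holds: the transition state is early.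

Electrons also move between the two molecules, and partner A has taken up 0.17 e of charge at the transition state. The frontier orbitals give the setting for this transfer: the gap from the HOMO of partner B to the LUMO of partner A at B3LYP-D3(BJ)/def2-SVP, 6.2 eV, is smaller than the gap from the HOMO of partner A to the LUMO of partner B at B3LYP-D3(BJ)/def2-SVP, 6.8 eV.

The remaining question is the height of the climb. The convention for the energies is this: unless something else is named, an energy here is an electronic energy at ωB97X-D/def2-TZVP on geometries from B3LYP-D3(BJ)/def2-SVP in the gas phase, and a barrier is counted from the complex of the two partners. Counted from the free molecules, the climb can be taken apart: the 20.4 kcal/mol of electronic energy to distort partner A, the 4.9 kcal/mol of electronic energy to distort partner B and the electronic interaction energy of -17.6 kcal/mol between them add up to the barrier of 7.7 kcal/mol in electronic energy above the separated molecules at B3LYP-D3(BJ)/def2-SVP in the gas phase. The reaction as a whole has a reaction energy of -25.3 kcal/mol in electronic energy between the minima at the two ends of the path at ωB97X-D/def2-TZVP//B3LYP-D3(BJ)/def2-SVP in the gas phase. Starting from the complex, the computed path shows a barrier in electronic energy above the complex of the two partners at ωB97X-D/def2-TZVP//B3LYP-D3(BJ)/def2-SVP in the gas phase that comes to 20.8 kcal/mol. The blind forecast of 9.0 kcal/mol for the barrier in electronic energy above the complex of the two partners at ωB97X-D/def2-TZVP//B3LYP-D3(BJ)/def2-SVP in the gas phase came out 11.8 kcal/mol too low.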